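`C[C@@:2]1([CH:1]=O)[CH:7]=[CH:5][CH:9]=[C:4]1Cl>>C[C:2]1=[C:4](Cl)[CH:9]=[CH:5][C@H:7]1[CH:1]=O`

`CCC(=O)[C:4]1=[CH:9][CH:5]=[CH:7][C@:2]1(C)[CH:1]=O>>CCC(=O)[C:4]1=[C:2](C)[C@@H:7]([CH:1]=O)[CH:5]=[CH:9]1`

Taken from left to right as drawn, the one reaction is a [1,5]-sigmatropic shift of an acyl group around a cyclopentadiene ring and so is the other.

The two reactions differ in one group, the substituent on C4: a chlorine atom in the chloro member, and in the propanoyl member a propanoyl group bonded through its carbonyl carbon. On the left-hand side of each reaction stands a five-membered ring with one saturated ring carbon, C2, which bears a methyl group and the formyl group with its carbon C1. On the right-hand side stands the isomeric ring, in which the saturated ring carbon is C7, bearing the formyl group and one hydrogen, and the methyl group stands on an unsaturated C2. For both members, C1-C7 forms and C1-C2 breaks. In the ring, C2-C4 rises to a double bond and C5-C9 rises to a double bond; C7-C5 drops to a single bond and C9-C4 drops to a single bond. The changed group therefore stands on an atom whose ring bonds change. On the left-hand side it stands on the C9-C4 double bond, next to C2, which bears C1. On the right-hand side it stands on the C2-C4 double bond, two ring bonds from C7, which bears C1.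

Lower means further towards the negative; at 1.0 kcal/mol or less apart, two reaction energies are too close to call; the level B3LYP-D3(BJ)/def2-SVP and electronic energy are common to the four reaction energies; both reaction energies are defined alike: the difference between the reactant and the product, each at its lowest located minimum, with the left-hand side subtracted; the structures of reactants and products were optimised once, in the gas phase, and both media use them.

The reaction energies in the gas phase are -1.4 kcal/mol (the chloro member) and 1.2 kcal/mol (the propanoyl member); the chloro member's reaction energy is the lower of the two, by 2.6 kcal/mol.

The chloro member's reaction energy in a conductor-like polarizable continuum model of acetonitrile amounts to -1.7 kcal/mol, the propanoyl member's to 2.0 kcal/mol; the chloro member's reaction energy is the lower of the two, by 3.7 kcal/mol.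

The propanoyl member's reaction energy less the chloro member's equals the energy of an exchange on paper, in which the propanoyl member's reaction runs forwards and the chloro member's backwards.

The chloro member's reaction energy shifts by -0.3 kcal/mol between the gas phase and the conductor-like model of acetonitrile; the propanoyl member's shifts by +0.8 kcal/mol; the difference was +2.6 kcal/mol and becomes +3.7 kcal/mol: a change of 1.1 kcal/mol.

For 126 pairs from 121 reactions of the class, 0.2 kcal/mol is the median size of a difference's change, 0.3 kcal/mol that of a reaction energy's shift; in eight pairs out of ten the change is 0.6 kcal/mol or less; of 60 pairs with a lower member in the gas phase, that member is still the lower in the conductor-like model of acetonitrile in 53, the other one in none, and the call is too close in 7; that count includes this pair.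

Given a further pair from this class, take the difference as it stands in the gas phase and use that value in the conductor-like model of acetonitrile: eight pairs out of ten stay within 0.6 kcal/mol; in 53 of the 60 ranked pairs the lower member stays the same; the 0.2 kcal/mol of a difference compares with 0.3 kcal/mol for a reaction energy on its own: larger, though not double; the accuracy of the continuum model is not what these counts test.

Held against that rule, this pair's difference changes by 1.1 kcal/mol, outside the rule's 0.6 kcal/mol; the chloro member stays the lower member, in the gas phase and in the conductor-like model of acetonitrile.

How often such an estimate holds was counted on some computed cases of the class; for further cases it may hold less often.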